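Two ethers stand side by side: `[CH2:9]=[CH:1][C@@H:6](CC(C)C)[O:8][C:4](=[CH2:3])C`, the isobutyl member, and `[CH2:9]=[CH:1][C@@H:6]([O:8][C:4](=[CH2:3])C)C(N)=O`, the carbamoyl member. In each, O8 links C4 to C6. C4 carries a methyl group and the methylene end C3, and C6 carries the vinyl group whose atoms are C1 and C9. The one group that varies sits directly on C6: isobutyl in the first ether, carbamoyl in the second. That carbon is a reacting atom. O8-C6 breaks in this step. At the other end of the chain, C3-C9 forms. C4-O8 rises to a double bond, and C6-C1 rises to a double bond as well. C3-C4 drops to a single bond, and C1-C9 drops to a single bond. The six reacting atoms form a ring at the transition state, a chair for the isobutyl member and, for the carbamoyl member, a chair with the carbamoyl C=O s-cis to the developing C1-C6 double bond.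

From these structures the forecaster reasoned that isobutyl would be a plain alkyl group and a baseline for the comparison. The carbamoyl group was expected to act in two opposing ways. Inductive withdrawal from C6 should raise the barrier, while conjugation of the carbonyl with the developing C1-C6 double bond should stabilize the transition state. The forecaster concluded that conjugation would outweigh the inductive penalty. It expected the carbamoyl member to have the lower barrier, and it guessed a size for the gap.

Unless something else is named, an energy here is an electronic energy at ωB97M-V/def2-TZVP on geometries from B3LYP-D3(BJ)/def2-SVP in the gas phase, and a barrier is counted from the reactant at its lowest located minimum. The blind forecast that the carbamoyl member would have the lower barrier holds: the barrier in electronic energy above the reactant at its lowest located minimum at ωB97M-V/def2-TZVP//B3LYP-D3(BJ)/def2-SVP in the gas phase for the isobutyl member, 34.7 kcal/mol, is higher than that for the carbamoyl member, 32.6 kcal/mol. On the size of the gap, the blind forecast of 2.0 kcal/mol for the gap by which the carbamoyl member would lie below the other, both barriers taken in electronic energy above the reactant at its lowest located minimum at ωB97M-V/def2-TZVP//B3LYP-D3(BJ)/def2-SVP in the gas phase, came out 0.1 kcal/mol too small, which counts as a hit. In the calculation, the barrier in electronic energy above the reactant at its lowest located minimum at ωB97M-V/def2-TZVP//B3LYP-D3(BJ)/def2-SVP in the gas phase of the isobutyl member lies 2.1 kcal/mol above that of the carbamoyl member.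

The transition states come next, beginning at C6, the carbon that carries the group. The bond to ask about there is O8-C6. The optimised structures have C3-C9 at 2.38 Å and O8-C6 at 1.93 Å at the transition state of the isobutyl member and C3-C9 at 2.47 Å and O8-C6 at 1.92 Å at the transition state of the carbamoyl member. By bond order is meant the Wiberg bond order in the IAO basis, at B3LYP-D3(BJ)/def2-SVP. On that measure and in the distance, the two members are about the same in the O8-C6 distance, the share of its change in bond order that C3-C9 has made and the share of its change in bond order that O8-C6 has made, all at the transition state. Within each member, at the transition state of the isobutyl member, C3-C9 is less advanced than O8-C6, and at the transition state of the carbamoyl member, C3-C9 is less advanced than O8-C6. The two part at the forming bond: C3-C9 at the transition state of the carbamoyl member, 2.47 Å, is longer than that bond at the transition state of the isobutyl member, 2.38 Å. Where the step ends, the reaction energy in electronic energy between the separate, relaxed molecules of the two sides at ωB97M-V/def2-TZVP//B3LYP-D3(BJ)/def2-SVP in the gas phase for the carbamoyl member, -22.3 kcal/mol, is lower than that for the isobutyl member, -18.9 kcal/mol. With the method that supplied the geometries, the barrier in electronic energy above the reactant at its lowest located minimum at B3LYP-D3(BJ)/def2-SVP in the gas phase for the isobutyl member, 28.4 kcal/mol, is higher than that for the carbamoyl member, 25.4 kcal/mol.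

Does the C3-C9 distance at the transition state go along with the barrier here?

In this pair the lower barrier in electronic energy above the reactant at its lowest located minimum at ωB97M-V/def2-TZVP//B3LYP-D3(BJ)/def2-SVP in the gas phase goes with the longer C3-C9 distance at the transition state.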